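Here is the step, and your eye goes to the groups on its reacting atoms: `C[C:3]1=[C:7](C#N)[C@@H:6]2[CH:9]=[CH:2][C@@:4]1(C#N)[CH2:8][CH2:10]2>>C[c:3]1[c:4](C#N)[cH:2][cH:9][cH:6][c:7]1C#N.[CH2:10]=[CH2:8]`. As drawn, from left to right, this step is a retro-Diels-Alder loss of an alkene from a bicyclooctadiene to an arene. Which groups sit at the two bridgehead carbons, C4 and C6? C4 carries a cyano group and no hydrogen; C6 carries one hydrogen. Beside C4 stands C3 with its methyl group, and beside C6 stands C7 with the second cyano group. What links the two bridgeheads? You see three bridges: C3 and C7 joined by a double bond, C2 and C9 joined by a double bond, and the two methylene carbons C8 and C10. That is the reactant, `C[C:3]1=[C:7](C#N)[C@@H:6]2[CH:9]=[CH:2][C@@:4]1(C#N)[CH2:8][CH2:10]2`. What stands on the product side? You find two separate molecules: ethene, `[CH2:10]=[CH2:8]`, made of C8 and C10, and the arene `C[c:3]1[c:4](C#N)[cH:2][cH:9][cH:6][c:7]1C#N`, a benzene ring of C2, C3, C4, C6, C7 and C9. Which bonds are gone? C4-C8 breaks and C6-C10 breaks. Which bonds are new? No new pair of atoms is joined. C10-C8 rises to a double bond, while C4-C2, C4-C3, C9-C6 and C6-C7 gain double-bond character. C2-C9 and C7-C3, double as drawn in the reactant, are ring bonds of the arene. The energies are electronic, in the gas phase; the geometries come from B3LYP-D3(BJ)/def2-SVP and stay the same at both levels; by reaction energy is meant the difference between the separate, relaxed molecules of the two sides. The reaction energy of this step is -8.4 kcal/mol at B3LYP/def2-SVP, -0.5 kcal/mol at B3LYP-D3(BJ)/def2-SVP: the reaction energy shifts by +7.9 kcal/mol. Among the 174 steps counted for this class, the median shift is +8.0 kcal/mol, with eight of ten between +7.2 kcal/mol and +9.3 kcal/mol; among those counted, this step lies inside that span. Given a further step of the class, its reaction energy at B3LYP/def2-SVP plus 8.0 kcal/mol stands for the one at B3LYP-D3(BJ)/def2-SVP, usually to within 1.3 kcal/mol, as far as that span reaches from the median; what the margin covers is the shift's spread among the counted steps, not the error of either level. For this step the rule yields -8.4 kcal/mol plus 8.0 kcal/mol, that is -0.4 kcal/mol, where B3LYP-D3(BJ)/def2-SVP gives -0.5 kcal/mol; the two values lie 0.1 kcal/mol apart, inside the margin; if the 8.0 kcal/mol is left out, the gap comes to 7.9 kcal/mol.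

How often such an estimate holds was counted on some computed cases of the class; for further cases it may hold less often.

This step's reaction energy is better taken from ωB97M-V/def2-TZVP, which on the same geometries gives +4.3 kcal/mol. In electronic energy the step is therefore uphill, not downhill.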